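`C/C(=N\[CH2:4][C:7]1([CH2:5]C(=O)O)[CH2:3][CH2:2][CH2:1][CH2:6][CH2:8]1)c1ccccn1`

Start with the two arms on C7, the ring carbon at the head of the moving part: C4 is a methylene carrying the imine nitrogen, whose carbon bears a methyl group and a pyridine ring, and C5 is a methylene carrying the carboxylic acid. You asked what it costs this ring to leave its chair, and here is the whole molecule:

`C/C(=N\[CH2:4][C:7]1([CH2:5]C(=O)O)[CH2:3][CH2:2][CH2:1][CH2:6][CH2:8]1)c1ccccn1`

No bond forms or breaks: this is a cyclohexane ring moving out of its chair. Follow the moving part round: C7 to C8, C8 to C6, C6 to C1, C1 to C2, C2 to C3, and from C3 the ring returns to C7. Every atom of that path is a ring atom, and the pyridine ring stands apart from it, at the far end of the arm through C4. Geometries and energies come from a neural network potential named OrbMol v2. In the chair, C4 on C7 is equatorial and C5 on C7 is axial. The path starts from this chair, which need not be the lower one. Before any energy came in, a forecast was made from the drawing alone.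

The forecaster began from the plain saturated ring, whose cost of leaving the chair comes from eclipsed torsions along the ring bonds, and those bonds stayed mostly unchanged here. Attention then turned to C7, where the axial arm through C5 presses on axial hydrogens at C2 and C6. Leaving the chair splays those contacts, and that release was taken to trim both the barrier and the end energy a little. Against this stood a likely internal hydrogen bond from the acid to the imine or pyridine nitrogen, though the forecaster judged that the flexible arms could follow the ring and keep that bond at a small penalty at most. The quaternary centre was also thought to stiffen the torsions around C7, offsetting a little of the relief. The forecaster therefore committed to values slightly below those of the parent ring.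

Now for the calculation. A chair lies at the start and a twist-boat at the end. At the saddle point the ring's puckering amplitude comes to 0.57 Å; it is 0.56 Å in the chair and 0.75 Å in the twist-boat. Barriers count from the first minimum, in gas-phase electronic energy. The calculation gives a barrier of 10.1 kcal/mol. The path began from a single starting conformer. The guess for the barrier, 10.0 kcal/mol, ended up 0.1 kcal/mol too low. The potential was fitted to ωB97M-V/def2-TZVPD. Counted from the start, the final form is 5.7 kcal/mol higher. That leaves 4.4 kcal/mol for the reverse step. The guess for end minus start, 5.0 kcal/mol, lay 0.7 kcal/mol too low. This is the first leg of a ring inversion; the way on to the other chair was not computed.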